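`O=[C:7]1[CH2:2][C:3](c2cc(F)cc(F)c2)=[CH:1][CH2:9][O:8]1>>O=[C:7]=[O:8].Fc1cc(F)cc([C:3](=[CH2:2])[CH:1]=[CH2:9])c1`

`O=[C:7]1[CH2:2][CH:3]=[CH:1][CH2:9][O:8]1>>O=[C:7]=[O:8].[CH2:2]=[CH:3][CH:1]=[CH2:9]`

The two reactions shown share their class: either one, taken from left to right as drawn, is a retro-hetero-Diels-Alder loss of carbon dioxide from a 3,6-dihydro-2-pyranone to a diene.

The 3,5-difluorophenyl member and the hydrogen member share one frame. On the left-hand side of each stands a single molecule, a six-membered ring of five carbon atoms and one oxygen atom, with a carbonyl group and one carbon-carbon double bond in the ring. On the right-hand side of each stand two molecules, carbon dioxide and an open-chain diene. Read along the ring, the atoms run C7, C2, C3, C1, C9, O8 and back to C7. In both members C2-C7 breaks and C9-O8 breaks, and the ring is gone. O8-C7 rises to a double bond, and C7 and O8 leave as part of carbon dioxide. In the remaining chain of four carbon atoms, C2-C3 rises to a double bond, C1-C9 rises to a double bond, and C3-C1 drops to a single bond.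

The one group changed stands on C3: a 3,5-difluorophenyl group in the 3,5-difluorophenyl member, a hydrogen atom in the hydrogen member. It has this place on both sides of each reaction. C3 is an atom whose own bonds change, and it is bonded to C2, one end of a bond that breaks. On the right-hand side, C3 is an inner carbon atom of the diene. The two fluorine atoms lie further off, on the phenyl ring.

A difference of 1.0 kcal/mol or less is too close to call; above that, the lower reaction energy is the more negative or less positive one; only the level changes; the reaction energies stay electronic and in the gas phase; both reaction energies are defined alike: the difference between the separate, relaxed molecules of the two sides, with the left-hand side subtracted; reactants and products keep the structures optimised at B3LYP-D3(BJ)/def2-SVP, at whichever level their energy is computed.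

For the reaction energy at B3LYP/def2-SVP the calculation returns 0.3 kcal/mol for the 3,5-difluorophenyl member and -2.6 kcal/mol for the hydrogen member: a difference of 2.9 kcal/mol, and the hydrogen member lies lower.

The 3,5-difluorophenyl member has a reaction energy of 3.9 kcal/mol at B3LYP-D3(BJ)/def2-SVP, the hydrogen member one of 1.4 kcal/mol; the two differ by 2.5 kcal/mol, with the hydrogen member the lower.

The difference, the hydrogen member's reaction energy less the 3,5-difluorophenyl member's, is itself a reaction energy: that of a formal exchange, the hydrogen member's reaction run forwards and the 3,5-difluorophenyl member's run backwards.

Between B3LYP/def2-SVP and B3LYP-D3(BJ)/def2-SVP the shifts in reaction energy are +3.6 kcal/mol for the 3,5-difluorophenyl member, +4.0 kcal/mol for the hydrogen member; with its sign, the difference is -2.9 kcal/mol before and -2.5 kcal/mol after the change, 0.4 kcal/mol apart.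

In this class, where 388 pairs of 307 reactions are counted, the median shift of a reaction energy is 4.5 kcal/mol in size, the median change of a difference 0.4 kcal/mol; eight in ten differences change by 0.9 kcal/mol or less; a lower member can be named at B3LYP/def2-SVP in 277 pairs: at B3LYP-D3(BJ)/def2-SVP the same member is lower in 259, the other in none, and the call is too close in 18; this pair is one of the pairs counted for the class.

On a further pair from this class, carry the difference at B3LYP/def2-SVP over unchanged; eight times out of ten the difference at B3LYP-D3(BJ)/def2-SVP lies within 0.9 kcal/mol of that; the lower member stays the lower in 259 of 277 pairs that can be ranked; a difference changes by 0.4 kcal/mol in the median, a reaction energy on its own shifts by 4.5 kcal/mol: at least twice as much; the 0.9 kcal/mol reflects how the differences scatter, not how accurate either level is.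

The rule, applied to this pair, misses by 0.4 kcal/mol, within the 0.9 kcal/mol allowed; and the hydrogen member keeps the lower reaction energy from B3LYP/def2-SVP to B3LYP-D3(BJ)/def2-SVP.

How often such an estimate holds was counted on some computed cases of the class; for further cases it may hold less often.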